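`NC(=O)/C=[N:6]\C=[CH2:9]`

N6 is an imine nitrogen: a double bond joins it to a carbon that carries the primary amide group, and a single bond joins it to a vinyl group, whose terminal methylene carbon is C9. The step as drawn is `NC(=O)/C=[N:6]\C=[CH2:9]>>[H]/[C-:9]=C/[NH+:6]=C\C(N)=O`. The steps classed with this one are steps that start from one molecule, taken from two public data sets and computed anew; they share one pattern of bonds with it: a hydrogen-nitrogen bond forms and a carbon-hydrogen bond breaks. Of a structure only the changing bonds, and which of them have an atom in common, decide on membership; 9 non-hydrogen atoms is the largest member's size.

Where does the migrating hydrogen start, and where does it end? H9 starts as one of the two hydrogens on C9 and ends on N6, which bears no hydrogen in the reactant. The vinyl carbon between them bears one hydrogen of its own and is bonded to both C9 and N6, so the two heavy atoms that exchange H9 stand two bonds apart.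

Which bonds change? N6-H9 forms and C9-H9 breaks, and H9 is the atom the two bonds share. No ring stands in either structure as drawn.

What is new in the product? N6 is now an iminium nitrogen: it bears the former H9 and a formal positive charge. C9 now bears one hydrogen and a formal negative charge. The two formal charges cancel over the molecule, which carries no net charge.

Counted from the minimum at the reactant end of the path: electronic energies, gas phase, geometries from B3LYP-D3(BJ)/def2-SVP throughout. From B3LYP/def2-SVP to B3LYP-D3(BJ)/def2-SVP this step's barrier goes from 65.5 kcal/mol to 65.7 kcal/mol: by +0.2 kcal/mol. Over 223 steps of the class, computed alike, that change has a median of -0.2 kcal/mol; its middle eight tenths run from -0.6 kcal/mol to +0.2 kcal/mol: this step lies at the upper edge of that span. From B3LYP/def2-SVP to B3LYP-D3(BJ)/def2-SVP the class hardly moves in the median, by -0.2 kcal/mol; a next step of this class computed alike is best given the allowance: 0.4 kcal/mol around its barrier at B3LYP/def2-SVP with the median added, which held for eight of ten or more of the counted steps. If nothing is added, this step's barrier at B3LYP/def2-SVP is 0.2 kcal/mol off the one at B3LYP-D3(BJ)/def2-SVP; adding the median gives 65.3 kcal/mol and leaves 0.4 kcal/mol: within the allowance; on this step the median added makes the miss larger, not smaller. This step belongs to the 223 steps counted.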